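Start with what the forecaster could see, and what it could not. It saw the two drawn molecules, the product, the list of bonds that change, and the method to be used. It saw no energy, no length and no bond order. You are in the same position for the next few minutes, so look at the drawings with me.

The whole step is `c1ccc(-[c:1]2o[cH:6][cH:4][cH:8]2)cc1.[CH2:5]=[CH2:2]>>c1ccc([C@:1]23O[C@H:6]([CH:4]=[CH:8]2)[CH2:2][CH2:5]3)cc1`. To fix the names, partner A is `c1ccc(-[c:1]2[cH:8][cH:4][cH:6]o2)cc1`, which bears C1, C4, C6 and C8, and partner B is `[CH2:5]=[CH2:2]`, which bears C2 and C5. What has to happen? C1 carries the phenyl group and sits next to the ring oxygen; C6 sits on the other side of that oxygen. C1-C5 forms and C6-C2 forms, so the oxygen ends up as a bridge in the bicyclic product `C1=C[C@@]2(c3ccccc3)CC[C@@H]1O2`. The reacting atoms make a ring of six atoms at the transition state.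

How did the forecaster get from there to a barrier? The forecaster reasoned that the furan ring would resist having its two end carbons pulled out of conjugation. The forecaster argued that ethylene has no group to help it, so the pairing of the two molecules should be weak. It reasoned further that joining two molecules into one ordered arrangement would add a penalty in free energy. From these points it expected a high barrier.

And the geometry? The forecaster thought that the phenyl group would conjugate with the four-carbon unit and steady whatever character develops at C1. It expected the bond at C1 to be the longer of the two forming bonds. The forecaster judged both distances to be those of bonds caught midway, and it guessed a central transition state.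

Now the calculation, geometry before energy. At the phenyl-bearing carbon, the optimised saddle point has C1-C5 measuring 2.18 Å at the transition state. The forecast of 2.35 Å for C1-C5 was 0.17 Å too long. At the other end of the oxygen bridge you find C6-C2 measuring 2.04 Å. For that contact, the forecast of 2.15 Å for C6-C2 was 0.11 Å too long, which counts as a hit.

How far have the bonds come? One definition is needed here: by bond order is meant the Wiberg bond order in the IAO basis, by charge the IAO charge, at B3LYP-D3(BJ)/def2-SVP. With that settled, C1-C5 stands at 42% of its change in bond order at the transition state, and C6-C2 stands at 50% of its change in bond order. Across the pair, on average the two forming bonds stand at 46% of their change in bond order. On the position along the path, the blind forecast that the transition state would be central holds: this is a central transition state.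

What does it cost to reach this geometry? A convention comes before any energy: energies are given in free energy (harmonic, 1 M) at PBE0-D3(BJ)/def2-TZVP//B3LYP-D3(BJ)/def2-SVP in the gas phase, unless something else is named, and a barrier is counted from the separated molecules. You can split the electronic cost between the two molecules: the 23.6 kcal/mol of electronic energy to distort partner A, the 12.1 kcal/mol of electronic energy to distort partner B and the electronic interaction energy of -15.0 kcal/mol between them add up to the barrier of 20.7 kcal/mol in electronic energy above the separated molecules at B3LYP-D3(BJ)/def2-SVP in the gas phase. Between the two distortion terms, the electronic distortion energy of partner B at B3LYP-D3(BJ)/def2-SVP in the gas phase, 12.1 kcal/mol, is smaller than that of partner A, 23.6 kcal/mol.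

That leaves the number that the forecaster was asked for. The climb to the saddle point comes out as a 30.4 kcal/mol barrier in free energy (harmonic, 1 M) above the separated molecules at PBE0-D3(BJ)/def2-TZVP//B3LYP-D3(BJ)/def2-SVP in the gas phase. The blind forecast of 38.0 kcal/mol for the barrier in free energy (harmonic, 1 M) above the separated molecules at PBE0-D3(BJ)/def2-TZVP//B3LYP-D3(BJ)/def2-SVP in the gas phase was 7.6 kcal/mol too high.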